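Question: how far is the barrier of the step `C[C:9](C[C@@H:2](O)[C:6](=O)O)=[O:7]>>C[C@@:9]1([O:7][C:6](=O)O)C[C@H:2]1O` corrected, and what margin goes with that correction for a further step?

This step is classed by the bonds that change in it: a carbon-carbon bond forms, a carbon-oxygen bond forms, a carbon-carbon bond breaks and a carbon-oxygen double bond becomes a single bond; the other members are steps that start from one molecule, taken from two public data sets and computed anew, that share this pattern. Membership goes by the changing bonds and by which of them share an atom, not by what else the molecule bears; the largest member has 10 non-hydrogen atoms.

C2-C9 and C6-O7 are the two bonds that form, C2-C6 is the one that breaks, and C9-O7 drops to a single bond. The reactant is a single open chain of five carbons, a hydroxy keto acid. C9 is its ketone carbon, bearing O7 as the carbonyl oxygen, a methyl group and a methylene carbon. That methylene carbon links C9 to C2, a stereocentre that bears a hydrogen, a hydroxyl group and the carboxylic acid carbon C6. Besides its bond to C2, C6 bears a carbonyl oxygen and a hydroxyl group. The new bond C2-C9 joins the two carbons on either side of the methylene carbon. At the saddle point C2, C9, O7 and C6 form a ring of four atoms. The product holds a new three-membered carbon ring of C2, C9 and the methylene carbon. C9 is now a stereocentre bearing O7, and O7 links it to C6, whose carbonyl oxygen and hydroxyl group complete a hydrogen carbonate ester on that ring carbon.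

One level throughout, B3LYP-D3(BJ)/def2-SVP, gas phase, geometries and harmonic frequencies included; in this class one molecule passes through the saddle point; each barrier is taken from the minimum at the reactant end of the path. No vibration is ever at rest; what all of them keep at absolute zero is the zero-point energy, and its change enters the barrier. -2.0 kcal/mol: that is the correction of this step, whose barrier is 86.0 kcal/mol in electronic energy and 84.0 kcal/mol with zero-point energy. 118 steps counted for the class: a median correction of -2.3 kcal/mol, four in five between -3.8 kcal/mol and -1.5 kcal/mol; this step's correction lies inside that range. A margin of 1.5 kcal/mol around the electronic barrier less 2.3 kcal/mol took in at least four in five of these steps: keep it for a further step. Here: 83.7 kcal/mol with the median correction, 84.0 kcal/mol by the calculation: 0.3 kcal/mol apart, inside the margin.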